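Two bonds have to be made in `O=c1o[cH:7][cH:8][cH:5][c:1]1C(F)(F)F.CC(=O)[C:2]#[CH:6]>>CC(=O)[C:2]1=[CH:6][C@H:7]2OC(=O)[C@:1]1(C(F)(F)F)[CH:5]=[CH:8]2`, C1-C2 and C7-C6, and none is drawn as breaking. As drawn, from left to right, this step is a Diels-Alder reaction of a 2-pyrone with an alkyne.

The pyrone is a six-membered ring of five carbons and one oxygen. Its atoms run in the order C1, C5, C8, C7, the ring oxygen and a carbonyl carbon, and that carbonyl carbon closes the ring by its bond to C1. C1 carries the trifluoromethyl group, while C5, C8 and C7 each carry one hydrogen. C7 is also the ring carbon bonded to the ring oxygen. The alkyne is a four-carbon ketone: C6 is its terminal carbon, with one hydrogen, and C2 carries the acetyl group.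

Within the pyrone ring, C1-C5 and C8-C7 each drop to a single bond, and C5-C8 rises to a double bond. C2-C6 is a triple bond in the alkyne and a double bond in the product.

The product is bicyclic, with C1 and C7 as its two bridgeheads. Three bridges of two atoms each link them: C5 with C8, C2 with C6, and the carbonyl carbon with the ring oxygen, which make up a lactone. In the product, C1 is bonded to the trifluoromethyl carbon, the carbonyl carbon, C2 and C5, and C7 is bonded to its hydrogen, the ring oxygen, C6 and C8. Both are drawn as stereocentres.

The zero of every barrier is the separated molecules; nothing was optimised in a solvent model: the gas-phase geometries are kept, and the energy in such a model is computed on them as they are; the barriers told here are electronic energies, all at B3LYP-D3(BJ)/def2-SVP. This step's barrier stands at 14.9 kcal/mol in the gas phase and at 15.5 kcal/mol in a conductor-like polarizable continuum model of toluene: the change of medium shifts the barrier by +0.6 kcal/mol. In the class as counted, 389 steps, the barrier shifts by a median of +0.7 kcal/mol, in eight of ten steps by +0.3 kcal/mol to +1.2 kcal/mol; this step, itself counted, lies within that span. Turning to a further step of this class, the barrier in the conductor-like model of toluene is estimated as the one in the gas phase plus 0.7 kcal/mol, the margin being 0.5 kcal/mol (so far does the span reach from its median); the margin takes up the spread of the shift: how near a continuum model comes to a real solvent is another matter; with 0.5 kcal/mol of margin on 0.7 kcal/mol, eight cases of ten share the sign of the shift, while its size runs from +0.3 kcal/mol to +1.2 kcal/mol. Carried out on this step, the rule gives 14.9 kcal/mol plus 0.7 kcal/mol, that is 15.6 kcal/mol, beside 15.5 kcal/mol computed in the conductor-like model of toluene, a distance of 0.1 kcal/mol, inside the margin; the barrier in the gas phase, left as it is, lies 0.6 kcal/mol from the value computed in the conductor-like model of toluene.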